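Study note to self, on this step: `C(C[CH2:9][Br:2])C[N:7](Cc1cccc(Br)c1)[C@@H](C1CCN(CC1)Cc1ccc(cc1)Br)c1ccc(F)cc1>>c1cc(Br)ccc1CN1CCC(CC1)[C@H]([N+:7]1([CH2:9]CCC1)Cc1cc(ccc1)Br)c1ccc(F)cc1.[Br-:2]`.

On seeing these structures the forecaster thought that the main cost should be the separation of charge in a neutral molecule. The forecaster assumed that bromide would be a good leaving group. It reasoned that the growing positive charge on N7 and nearby polarised hydrogens could partly hold the departing charge, and that this attraction should limit the cost. The forecaster judged that freezing only a few chain rotations should favour the ring closure. It thought that the short tether should keep the approach at C9 from being linear, and that this should add a little to the cost. It argued that quaternisation would force the groups on N7 closer together, and that this should raise the barrier somewhat. On the other side it reasoned that the large polarisable framework should help carry the separated charge, and that the alkyl groups should make N7 more nucleophilic. From this weighing the forecaster inferred one figure for the free energy barrier. For the transition state it pictured C9-Br2 stretched well beyond its normal length. It expected N7-C9 to be only moderately longer than a finished ammonium bond.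

Now the calculation, beginning with what the drawing says.

What happens here is a ring closure in which an amine expels bromide from its own chain.

In the drawn reaction N7-C9 forms and C9-Br2 breaks. The drawn product carries a five-membered ring around a cationic nitrogen, with bromide as its separate anion.

A neural network potential named OrbMol v2 produced structures and energies.

For the energies in these notes, numbers mean gas-phase free energy (low modes treated after Grimme, 1 atm and 298 K), counted from the minimum on the reactant side, unless noted.

This step has a barrier that comes to 27.4 kcal/mol. The blind forecast of 24.0 kcal/mol for the barrier lies 3.4 kcal/mol under the calculated value. The energy balance of the step is a reaction energy of 10.0 kcal/mol from the first minimum to the last, where the products stay together as an ion pair. The barrier belongs to a single starting conformer.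

Next, the two changing bonds. The Wiberg bond orders were computed with GFN2-xTB. The saddle point shows N7-C9 with a bond order of 0.35 in the transition structure and C9-Br2 with a bond order of 0.53.

Now the distances, and the bond to bromine comes up here. The reactant has C9-Br2 at 1.95 Å at the path's reactant end, and the saddle point has C9-Br2 of length 2.52 Å in the transition state. The guess of 2.60 Å for C9-Br2 is 0.08 Å longer than the calculated value.

Turning to the new bond, the product has N7-C9 measuring 1.54 Å at the product end, and the saddle point has an N7-C9 length of 2.02 Å at the transition state. The forecast of 2.05 Å for N7-C9 is 0.03 Å longer than the calculated value. The potential imitates ωB97M-V in def2-TZVPD. The reaction energy is uphill only because nothing solvates the ions in the gas phase: in a polar solvent such a ring closure runs downhill, to the ammonium salt.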